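`C[C@H](C1CC1)[c:2]1[n:7][s:6][c:1](=O)[o:5]1`

Let us stand at the board and read the structure as drawn, one reacting atom at a time. C2 sits in a five-membered ring and carries the one substituent of that ring, a saturated carbon with a methyl group, a cyclopropyl group and one hydrogen on it. That carbon is a stereocentre, and it stands right next to the reacting atoms without being one of them. Going round the ring, C2 is bonded to N7, N7 to S6, S6 to C1, C1 to O5, and O5 back to C2. C1 also bears a carbonyl oxygen outside the ring, so it holds two oxygens and a sulfur.

Here is the whole change on one line: `C[C@H](C1CC1)[c:2]1[n:7][s:6][c:1](=O)[o:5]1>>C[C@H](C1CC1)[C:2]#[N+:7][S-:6].O=[C:1]=[O:5]`.

As drawn, from left to right, this step is a loss of carbon dioxide from a 1,3,4-oxathiazol-2-one to a nitrile sulfide.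

Reading the right-hand side against the left, we see that two bonds break, C2-O5 and S6-C1. The atoms C2, N7 and S6 stay linked as a chain, with C2-N7 drawn as a triple bond, a formal positive charge on N7 and a formal negative charge on S6. C1 and O5 leave in carbon dioxide with the carbonyl oxygen, and C1-O5 gains double-bond character.

Let us hear a blind forecaster on these structures. The forecaster reasoned that with nothing added and no outside partner, both ring bonds would stretch in a single transition state. One stage and one barrier were expected. The two bonds should not behave alike, though. S6-C1 was thought to be the long, weak one, with a soft sulfur on a carbonyl carbon that carries two oxygens. The carbonyl oxygen would take up electron density as that bond stretched, and sulfur would be comfortable as an incipient anion. The forecaster reasoned that C2-O5 would be stiff, part of an amide-like unit with N7. It should hold until C2-N7 had tightened toward a triple bond. The sulfur-carbon bond was expected to lead, with the carbon-oxygen bond following in the same stage. The forecaster argued that the net step should be uphill, with stable carbon dioxide set against a high-energy nitrile sulfide. That should place the transition state late on the path, resembling the products. The forecaster concluded that the same bond breaking would set the height of the barrier.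

Now we walk the path from the reactant end, and we need our conventions on the board. Barriers are counted from the minimum at the reactant end of the path; unless something else is named they are given in electronic energy, in the gas phase, at B3LYP-D3(BJ)/def2-SVP. Bond orders are Wiberg bond orders in the IAO basis.

The two ring bonds that break, C2-O5 and S6-C1, are what we watch. The place to look at them is the opening of the stretch. 1% into the stretch of the path in which the bonds change, the electronic energy at B3LYP-D3(BJ)/def2-SVP in the gas phase stands at 5.0 kcal/mol above the minimum at the reactant end of the path; C2-O5 is 1.44 Å long (bond order 0.97), S6-C1 is 1.84 Å long (0.98).

Where along the way does the highest point stand? The transition state lies at 48% of the stretch of the path in which the bonds change. What do the two ring bonds look like at that saddle point? 48% into the stretch of the path in which the bonds change, the electronic energy at B3LYP-D3(BJ)/def2-SVP in the gas phase stands at 32.5 kcal/mol above the minimum at the reactant end of the path; C2-O5 is 2.06 Å long (bond order 0.26), S6-C1 is 2.18 Å long (0.54).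

The height of that saddle point is the number we came for. The calculation gives a barrier of 32.5 kcal/mol in electronic energy above the minimum at the reactant end of the path at B3LYP-D3(BJ)/def2-SVP in the gas phase. Right beside it goes a barrier of 38.9 kcal/mol in electronic energy above the minimum at the reactant end of the path at ωB97M-V/def2-TZVP//B3LYP-D3(BJ)/def2-SVP in the gas phase. On the height of the climb, the blind forecast of 33.0 kcal/mol for the barrier in electronic energy above the minimum at the reactant end of the path at B3LYP-D3(BJ)/def2-SVP in the gas phase lies 0.5 kcal/mol over the calculated value and counts as a hit. For the place of the saddle point on the path, the blind forecast that the transition state would be late holds: judged by how far the bond changes have come, the transition state is late.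

Now the other question for the board: do the two ring bonds change together or one after the other? C2-O5 is half changed at 31% of the stretch of the path in which the bonds change, and S6-C1 is half changed at 49% of that stretch. At the transition state, C2-O5 is further along than S6-C1. Concerning the sequence, the blind forecast that S6-C1 would change before C2-O5 along the path does not hold: along the path C2-O5 changes before S6-C1. The forecast that the path would run in one stage holds: along the path the bonds change in one stage.

We go on past the saddle point and look at the same two ring bonds toward the close of the stretch. 97% into the stretch of the path in which the bonds change, the electronic energy at B3LYP-D3(BJ)/def2-SVP in the gas phase stands at 18.5 kcal/mol above the minimum at the reactant end of the path; C2-O5 is 2.53 Å long (bond order 0.02), S6-C1 is 2.68 Å long (0.12).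

The point at 97% of that stretch is not the path's end: its energy stands 8.6 kcal/mol above the minimum at the product end of the path. The calculation gives a reaction energy in electronic energy between the minima at the two ends of the path at B3LYP-D3(BJ)/def2-SVP in the gas phase that comes to 9.9 kcal/mol.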